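`C[C:8](=O)[O:3]/[CH:6]=[CH:5]\[CH:2]=[N:1]\CC#N`

As drawn, an acetyl group sits on O3, O3 sits on C6 at one end of a conjugated chain, and N1 at the other end of that chain carries a cyanomethyl group: `C[C:8](=O)[O:3]/[CH:6]=[CH:5]\[CH:2]=[N:1]\CC#N>>C[C:8](=O)[N:1](CC#N)/[CH:2]=[CH:5]\[CH:6]=[O:3]`. As drawn, from left to right, this step is a 1,5-shift of an acyl group from oxygen to nitrogen.

Which bonds have to change? N1-C8 forms and O3-C8 breaks. In the chain, C2-C5 and C6-O3 each rise to a double bond, while N1-C2 and C5-C6 each drop to a single bond.

What could be foreseen from this? The forecaster reasoned that the cyanomethyl group would pull density from N1 and weaken it as a nucleophile. It expected positive charge on N1 and negative charge on O3 at the saddle point. That charge separation should keep the barrier up. O3 should still be a good leaving group, since it belongs to the conjugated chain. For the overall change, the forecaster argued that an amide should be favoured over an ester. The new carbonyl at C6 should be stronger than the carbon-carbon double bond it replaces. The forecaster concluded that the product should lie below the reactant.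

A barrier means nothing until its terms are fixed: what follows is electronic energy at ωB97M-V/def2-TZVP on geometries from B3LYP-D3(BJ)/def2-SVP in the gas phase wherever nothing else is named, with each barrier counted from the reactant at its lowest located minimum. The calculation places the saddle point at a barrier of 16.6 kcal/mol in electronic energy above the reactant at its lowest located minimum at ωB97M-V/def2-TZVP//B3LYP-D3(BJ)/def2-SVP in the gas phase. On the height of the climb, the blind forecast of 25.0 kcal/mol for the barrier in electronic energy above the reactant at its lowest located minimum at ωB97M-V/def2-TZVP//B3LYP-D3(BJ)/def2-SVP in the gas phase lies 8.4 kcal/mol over the calculated value.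

Is that bare figure the one to quote? With zero-point energy included, the step has a barrier of 16.4 kcal/mol in electronic energy with zero-point energy above the reactant at its lowest located minimum at ωB97M-V/def2-TZVP//B3LYP-D3(BJ)/def2-SVP in the gas phase. Going from electronic energy to electronic energy with zero-point energy at B3LYP-D3(BJ)/def2-SVP in the gas phase moves the barrier, counted from the reactant at its lowest located minimum, by 0.2 kcal/mol, which counts as about the same.

What of enthalpy? The answer is a barrier of 15.7 kcal/mol in enthalpy above the reactant at its lowest located minimum at ωB97M-V/def2-TZVP//B3LYP-D3(BJ)/def2-SVP in the gas phase. Going from electronic energy to enthalpy at B3LYP-D3(BJ)/def2-SVP in the gas phase moves the barrier, counted from the reactant at its lowest located minimum, by 0.9 kcal/mol, which counts as about the same.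

And free energy? The harmonic treatment yields a barrier of 18.6 kcal/mol in free energy (harmonic, 1 atm) above the reactant at its lowest located minimum at ωB97M-V/def2-TZVP//B3LYP-D3(BJ)/def2-SVP in the gas phase. Going from electronic energy to free energy (harmonic, 1 atm) at B3LYP-D3(BJ)/def2-SVP in the gas phase raises the barrier, counted from the reactant at its lowest located minimum, by 2.0 kcal/mol.

Can soft vibrations be trusted as harmonic? The treatment after Grimme gives each vibration an entropy between that of a harmonic oscillator and that of a free rotor, closer to the rotor the softer the vibration, while zero-point energy and enthalpy stay harmonic. This treatment brings a barrier of 18.0 kcal/mol in free energy (low modes after Grimme, 1 atm) above the reactant at its lowest located minimum at ωB97M-V/def2-TZVP//B3LYP-D3(BJ)/def2-SVP in the gas phase. Going from electronic energy to free energy (low modes after Grimme, 1 atm) at B3LYP-D3(BJ)/def2-SVP in the gas phase raises the barrier, counted from the reactant at its lowest located minimum, by 1.4 kcal/mol.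

What does the standard state do? The harmonic figure becomes a barrier of 18.6 kcal/mol in free energy (harmonic, 1 M) above the reactant at its lowest located minimum at ωB97M-V/def2-TZVP//B3LYP-D3(BJ)/def2-SVP in the gas phase. The figure after Grimme becomes a barrier of 18.0 kcal/mol in free energy (low modes after Grimme, 1 M) above the reactant at its lowest located minimum at ωB97M-V/def2-TZVP//B3LYP-D3(BJ)/def2-SVP in the gas phase.

How much hangs on where the count begins? The calculation also has a barrier of 12.3 kcal/mol in electronic energy above the minimum at the reactant end of the path at ωB97M-V/def2-TZVP//B3LYP-D3(BJ)/def2-SVP in the gas phase.

Where does the step lead? The path has a reaction energy in electronic energy between the minima at the two ends of the path at ωB97M-V/def2-TZVP//B3LYP-D3(BJ)/def2-SVP in the gas phase that comes to -1.9 kcal/mol. It also has a reaction energy in electronic energy between the minima at the two ends of the path at B3LYP-D3(BJ)/def2-SVP in the gas phase that comes to -4.2 kcal/mol. The two sides show a reaction energy in electronic energy between the separate, relaxed molecules of the two sides at ωB97M-V/def2-TZVP//B3LYP-D3(BJ)/def2-SVP in the gas phase that comes to -1.9 kcal/mol. The blind forecast of -12.0 kcal/mol for the reaction energy in electronic energy between the separate, relaxed molecules of the two sides at ωB97M-V/def2-TZVP//B3LYP-D3(BJ)/def2-SVP in the gas phase lies 10.1 kcal/mol under the calculated value.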